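Student: In `N/[C:6](=[O+:1]/[CH3:8])[NH:7][O-:3]>>N[C:6](=[O:1])[NH:7][O:3][CH3:8]` a methyl group moves from one oxygen to another inside one molecule; how do I follow that move along the path?

Tutor: Begin with what the drawing shows. The reactant is `[CH3:8]/[O+:1]=[C:6](/N)[NH:7][O-:3]`. Its carbon C6 carries three heteroatoms: an amino group that takes no part, the positively charged oxygen O1, and the nitrogen N7. O1 is drawn with a double bond to C6 and holds the methyl carbon C8. N7 bears one hydrogen and the negatively charged oxygen O3. So the two formal charges sit on the two oxygens, and the chain O1, C6, N7, O3 links them.

The product is `[CH3:8][O:3][NH:7][C:6](N)=[O:1]`. Here the methyl carbon is attached to O3, O1 is a neutral carbonyl oxygen on C6, and the formal charges are gone. Comparing the two drawings, C8-O3 forms and C8-O1 breaks. The methyl carbon is passed from one oxygen to the other, and the reacting atoms C8, O1, C6, N7 and O3 form a ring of five atoms at the transition state.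

That leaves things the drawing cannot tell you. Where do the two oxygens stand relative to C8 at the beginning and at the end of the stretch in which the bonds change? Where in that stretch is the top? Do the bonds change in one go or in separate episodes? And how high is the climb?

Two conventions come in now. For the energies, what follows is electronic energy at B3LYP-D3(BJ)/def2-SVP in the gas phase wherever nothing else is named, with each barrier counted from the minimum at the reactant end of the path. For the bonding, the bond orders are of Wiberg's kind, in the IAO basis and the charges are IAO charges.

Look at the methyl carbon near the reactant end, and at its distances to both oxygens: at 3% of the stretch of the path in which the bonds change the electronic energy at B3LYP-D3(BJ)/def2-SVP in the gas phase is 14.1 kcal/mol above the minimum at the reactant end of the path, with C8-O3 at 2.40 Å (bond order 0.05), C8-O1 at 1.59 Å (0.84).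

The next thing to look for is the top of the path. The calculation finds that the transition state comes at 40% of the stretch of the path in which the bonds change, and judged by how far the bond changes have come, the transition state is central. There the methyl carbon stands between its two oxygens: at 40% of the stretch of the path in which the bonds change the electronic energy at B3LYP-D3(BJ)/def2-SVP in the gas phase is 35.8 kcal/mol above the minimum at the reactant end of the path, with C8-O3 at 2.19 Å (bond order 0.42), C8-O1 at 2.00 Å (0.43).

On the question of episodes, along the path the bonds change in one stage. For each bond you can also ask where its own midpoint lies. In the computed path C8-O1 reaches half of its change at 37% of the stretch of the path in which the bonds change, and C8-O3 reaches half of its change at 45% of that stretch.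

Now go to the product end and look again at the same two distances around C8: at 98% of the stretch of the path in which the bonds change the electronic energy at B3LYP-D3(BJ)/def2-SVP in the gas phase is 7.1 kcal/mol below the minimum at the reactant end of the path, with C8-O3 at 1.62 Å (bond order 0.88), C8-O1 at 2.42 Å (0.04).

What remains is the height of the climb. The path itself has a barrier of 35.8 kcal/mol in electronic energy above the minimum at the reactant end of the path at B3LYP-D3(BJ)/def2-SVP in the gas phase. A second energy evaluation on the same geometries yields a barrier of 36.6 kcal/mol in electronic energy above the minimum at the reactant end of the path at ωB97M-V/def2-TZVP//B3LYP-D3(BJ)/def2-SVP in the gas phase.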